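In `FC(F)(F)C=[C:9]=[O:1].CO[C:8](C)=[C:2]=O>>CO[C@@:8]1(C)/[C:9](=C/C(F)(F)F)[O:1][C:2]1=O` the bonds to be made are C8-C9 and C2-O1, no sigma bond is broken outright, and the double bonds C8-C2 and C9-O1 each drop to a single bond. As drawn, from left to right, this step is a [2+2] cycloaddition of two ketenes to a 4-alkylidene beta-lactone (the diketene type). The ketene `FC(F)(F)C=[C:9]=[O:1]` has C9 as its carbonyl carbon, doubly bonded to O1 on one side and to a methine carbon on the other. That methine carbon bears one hydrogen and the trifluoromethyl group. The ketene `CO[C:8](C)=[C:2]=O` has C2 as its carbonyl carbon, doubly bonded to an unlabelled oxygen and to C8. C8 carries a methoxy group and a methyl group and bears no hydrogen. Each molecule contributes two adjacent reacting atoms: C9 and O1 from the trifluoromethyl ketene, C8 and C2 from the methoxy methyl ketene. The new C8-C9 bond joins the substituted carbon of one ketene to the carbonyl carbon of the other. The new C2-O1 bond joins the remaining carbonyl carbon to the remaining oxygen. The product `CO[C@:8]1(C)[C:2](=O)[O:1]/[C:9]1=C\C(F)(F)F` contains a new four-membered ring made of C8, C9, O1 and C2. In this ring C8 is a stereocentre bearing the methoxy and methyl groups, and O1 is the ring oxygen between C9 and C2. C9 bears an exocyclic double bond to the methine carbon, and C2 bears the lactone's carbonyl oxygen. The structure is drawn with one configuration at C8 and one geometry at the exocyclic double bond. On geometries from B3LYP-D3(BJ)/def2-SVP throughout: electronic energies in the gas phase, with barriers from the separated molecules. From B3LYP-D3(BJ)/def2-SVP to B3LYP-D3(BJ)/def2-TZVP this step's barrier goes from 10.9 kcal/mol to 13.8 kcal/mol: by +2.9 kcal/mol. Among the 266 steps of its class computed alike the median move is +2.5 kcal/mol; between +1.2 kcal/mol and +3.4 kcal/mol lie eight of ten: this step lies inside that span. In eight of ten or more of these steps the class's median, added to the barrier at B3LYP-D3(BJ)/def2-SVP, gave the barrier at B3LYP-D3(BJ)/def2-TZVP to within 1.3 kcal/mol: on a next step of the class computed alike allow for that much. Held against this step: the sum, 13.4 kcal/mol, lies 0.4 kcal/mol from the barrier at B3LYP-D3(BJ)/def2-TZVP, 13.8 kcal/mol: inside the allowance.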